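`C[C:2](C)=[C:8]=O.FC(F)[C:3]#[CH:5]`

Two methyl groups sit on C2 of the ketene `C[C:2](C)=[C:8]=O`. C2 is doubly bonded to C8, and C8 is doubly bonded to oxygen and carries no other group. In the alkyne `FC(F)[C:3]#[CH:5]`, a difluoromethyl group sits on C3 and a hydrogen sits on C5, and a triple bond joins these two carbons. The reaction as drawn is `C[C:2](C)=[C:8]=O.FC(F)[C:3]#[CH:5]>>C[C:2]1(C)[C:8](=O)[C:3](C(F)F)=[CH:5]1`.

The step drawn here, read from left to right, is a [2+2] cycloaddition of a ketene with an alkyne to a cyclobutenone.

Which atoms become joined? The labels pair C2 with C5 and C8 with C3. C2-C5 forms, linking the carbon with the two methyl groups to the alkyne carbon with the hydrogen. C8-C3 forms, linking the carbon with the oxygen to the alkyne carbon with the difluoromethyl group. Two bonds form, and none breaks.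

What becomes of the multiple bonds between the reacting carbons? C2-C8 drops to a single bond. C3-C5, a triple bond in the alkyne, drops to a double bond. The carbon-oxygen double bond on C8 is drawn on both sides of the arrow.

Does any group change its carbon? None does: the methyl groups stay on C2, the difluoromethyl group on C3 and the hydrogen on C5.

What is new in the product `C[C:2]1(C)[CH:5]=[C:3](C(F)F)[C:8]1=O`? It has a four-membered carbon ring, with C2, C8, C3 and C5 in that order around it. C2 now has four single bonds, C8 is a ketone carbon between C2 and C3, and the one ring double bond joins C3 and C5.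

Barriers from the separated molecules, in electronic energy, in the gas phase, on geometries optimised at B3LYP-D3(BJ)/def2-SVP. The barrier of this step: 21.1 kcal/mol at B3LYP-D3(BJ)/def2-SVP; 29.0 kcal/mol at ωB97M-V/def2-TZVP; the move, +7.9 kcal/mol. Among the 70 steps of its class computed alike the median move is +6.7 kcal/mol; between +5.8 kcal/mol and +8.1 kcal/mol lie eight of ten: this step lies inside that span. In eight of ten or more of these steps the class's median, added to the barrier at B3LYP-D3(BJ)/def2-SVP, gave the barrier at ωB97M-V/def2-TZVP to within 1.4 kcal/mol: on a next step of the class computed alike allow for that much. For this step too the sum came within the allowance: 27.8 kcal/mol, 1.2 kcal/mol from its barrier at ωB97M-V/def2-TZVP; taken as it is, the barrier at B3LYP-D3(BJ)/def2-SVP misses that at ωB97M-V/def2-TZVP by 7.9 kcal/mol; this step is one of the 70 steps counted.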